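Study notes, reading the drawing before any numbers.

One partner is `[CH:6]#[N+:5][S-:9]`. C6 carries a single hydrogen and no other group, N5 sits next to it with the formal positive charge, and S9 is bonded to N5 and carries the formal negative charge. The other partner is `Cc1cccc([C:7](C)=[O:4])c1`. C7 is the carbonyl carbon, with O4 double-bonded to it, a methyl group on one side and a benzene ring on the other. That ring has its own methyl group in the meta position: one ring carbon lies between the ring carbon bearing that methyl group and the ring carbon bonded to C7.

Here is the whole step as drawn: `[CH:6]#[N+:5][S-:9].Cc1cccc([C:7](C)=[O:4])c1>>Cc1cccc([C@:7]2(C)[S:9][N:5]=[CH:6][O:4]2)c1`.

As drawn, from left to right, this step is a 1,3-dipolar cycloaddition of a nitrile sulfide to a carbonyl group.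

Two bonds form, C6-O4 and S9-C7. The product `Cc1cccc([C@@:7]2(C)[O:4][CH:6]=[N:5][S:9]2)c1` has a five-membered ring. Walking around it from C7: S9, N5, C6, O4, and back to C7. O4-C7 drops to a single bond. C6-N5 is drawn triple on the left and double on the right. C7 carries its methyl group and its benzene ring into the product, now with S9 and O4 as its other two neighbours. C6 keeps its hydrogen. N5 and S9 carry no formal charge in the product as drawn.

Now the path, with its conventions. Energies are given in electronic energy at B3LYP-D3(BJ)/def2-SVP in the gas phase, unless something else is named, and a barrier is counted from the complex of the two partners. The charges are IAO charges and the bond orders are of Wiberg's kind, in the IAO basis. Along the path the bonds change in one stage.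

Look at C6-O4 and S9-C7 in the computed path: at 3% of the stretch of the path in which the bonds change the electronic energy at B3LYP-D3(BJ)/def2-SVP in the gas phase is 6.4 kcal/mol above the complex of the two partners, with C6-O4 at 2.38 Å (bond order 0.05), S9-C7 at 3.02 Å (0.06).

Where does the transition state lie? The transition state comes at 36% of the stretch of the path in which the bonds change. How far have the bond changes come there? Judged by how far the bond changes have come at the transition state, 31% on average (under 40% early, over 60% late), the transition state is early; the per cent of the stretch says where it lies on the way, which is another measure. Back to C6-O4 and S9-C7 at that same place: at 36% of the stretch of the path in which the bonds change the electronic energy at B3LYP-D3(BJ)/def2-SVP in the gas phase is 13.6 kcal/mol above the complex of the two partners, with C6-O4 at 1.88 Å (bond order 0.37), S9-C7 at 2.79 Å (0.25).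

The point at 36% of that stretch is not the path's end: its energy stands 34.3 kcal/mol above the minimum at the product end of the path. The step comes out with a -20.7 kcal/mol reaction energy in electronic energy between the minima at the two ends of the path at B3LYP-D3(BJ)/def2-SVP in the gas phase.

How high is the barrier? The calculation gives a barrier in electronic energy above the complex of the two partners at B3LYP-D3(BJ)/def2-SVP in the gas phase that comes to 13.6 kcal/mol. Right beside it stands a barrier in electronic energy above the complex of the two partners at ωB97M-V/def2-TZVP//B3LYP-D3(BJ)/def2-SVP in the gas phase that comes to 16.2 kcal/mol. On the same geometries the more reliable ωB97M-V/def2-TZVP gives this step a reaction energy of -29.3 kcal/mol.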